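The bonds to break and to make can be read straight off the drawing: `O=[C:7]1[O:9][CH2:5][CH:2]=[CH:6][C@@H:3]1c1ccncc1>>O=[C:7]=[O:9].c1cc(/[CH:3]=[CH:6]/[CH:2]=[CH2:5])ccn1`. As drawn, from left to right, this step is a retro-hetero-Diels-Alder loss of carbon dioxide from a 3,6-dihydro-2-pyranone to a diene. Two bonds break, C3-C7 and C5-O9. The reactant is one molecule, a six-membered cyclic ester with one double bond in its ring and a pyridine ring as substituent. The product side has two molecules: carbon dioxide and an open-chain diene with the pyridine ring at one end. Breaking C3-C7 takes the carbonyl carbon C7 off the ring carbon that bears the pyridine ring. Breaking C5-O9 parts the ring oxygen O9 from the methylene carbon C5. C7 keeps O9 and its carbonyl oxygen, and O9-C7 rises to a double bond, which completes the carbon dioxide. Along the four carbons of the chain, C3-C6 rises to a double bond, C2-C5 rises to a double bond, and C6-C2, the double bond of the ring, drops to a single bond. The new double bonds stand between atoms that are already linked in the reactant. At C3 sits the pyridine ring, attached through the carbon opposite its nitrogen. C3 is drawn as a stereocentre in the reactant; in the diene that centre is gone, and C3-C6 is drawn with E geometry. C5 is the methylene end of the diene. Everything here is at B3LYP-D3(BJ)/def2-SVP in the gas phase, the geometries and harmonic frequencies too; a reaction energy here is the product side's energy less the reactant side's, taken between the separate, relaxed molecules of the two sides; throughout this class one molecule becomes two. For this step the calculation gives a reaction energy of -5.1 kcal/mol in electronic energy and of -8.8 kcal/mol with zero-point energy: its correction is -3.7 kcal/mol. Zero-point energy is what vibrations hold even at absolute zero; where one molecule splits, some of its vibrations turn into translation and rotation of the two parts, which takes from the product side's zero-point energy. Whatever the class, over 8,144 computed steps in which one molecule becomes two, the largest with 24 non-hydrogen atoms, the middle one of the corrections is -3.8 kcal/mol; four in five stay between -5.0 kcal/mol and -2.4 kcal/mol; for a step whose class is not counted, that gives: electronic reaction energy less 3.8 kcal/mol, margin 1.4 kcal/mol. -3.6 kcal/mol is the median correction of 492 counted steps of this one class; four in five of them lie from -3.9 kcal/mol to -3.3 kcal/mol; the step told here stands inside that range. To estimate the reaction energy with zero-point energy of a further step of this class, take 3.6 kcal/mol off its electronic reaction energy and allow 0.3 kcal/mol, that range's farthest reach from its median; the two margins come from how far the corrections scatter; the error of the level itself is in neither. Worked on this step, the rule by the count of molecules gives -8.9 kcal/mol; computed: -8.8 kcal/mol; 0.1 kcal/mol apart, inside the count's margin of 1.4 kcal/mol. The class's rule yields -5.1 kcal/mol less 3.6 kcal/mol, that is -8.7 kcal/mol, and leaves 0.1 kcal/mol to the computed -8.8 kcal/mol: inside the class's margin of 0.3 kcal/mol; the two estimates are equally close.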